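`[CH2:5](N1CCCC1)[c:7]1n2c(cc(cc2)N2CCN(CC2)C2CCCC2)[n:6][c:1]1-[c:3]1[c:4](OC)cc(c[cH:2]1)OC`

A benzene ring carrying methoxy groups and a fused imidazopyridine are joined by the single bond C1-C3 in `[CH2:5](N1CCCC1)[c:7]1n2c(cc(cc2)N2CCN(CC2)C2CCCC2)[n:6][c:1]1-[c:3]1[c:4](OC)cc(c[cH:2]1)OC`, molecule A, and that bond is where we begin with your question.

The step, each time, is a turn around the bond between two aromatic rings, by way of the flat form.

We will read each structure in the same order: the rings first, then the atoms at the axis, then the path over the top.

A neural network potential named OrbMol v2 produced both geometries and energies.

Of the four atoms beside the axis of molecule A, C7 bears a methylene carbon, N6 is bare, C4 bears a methoxy group and C2 bears a hydrogen. That methylene carbon carries a pyrrolidine ring, while the pyridine half of the fused system carries a piperazine ring with a cyclopentyl group on its far nitrogen. Going through the plane brings C7 of molecule A past C2 and N6 past C4. Where C7 of molecule A passes C2, the nearest approach is H5···H2 at 1.77 Å. At the top of the barrier the twist about C1-C3 of molecule A comes to 3°; it is about 75° in the starting form and about 70° in the final form.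

Now turn to `COc1c[cH:9][c:15](-[c:11]2[c:12](c(c3c(c(CN4CCCC4)c(cc3)O)[o:14]2)=O)[OH:13])[c:16](c1)OC`, molecule B, where the bond C11-C15 links a methoxy-bearing benzene ring to the oxygen-containing ring of a chromone, whose fused benzene ring carries a hydroxy group and a pyrrolidine ring on a methylene carbon. Of the four atoms beside the axis of molecule B, C12 bears a hydroxy group, O14 is bare, C16 bears a methoxy group and C9 bears a hydrogen. At the top of the barrier C12 of molecule B faces C9 and O14 faces C16. At the top of the barrier, where C12 of molecule B meets C9, O13···H9 is down to 2.01 Å. The twist of one ring against the other of molecule B moves from about 50° through 2° at the top of the barrier to about 45°.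

The potential imitates ωB97M-V with def2-TZVPD.

Last comes `O(C(=O)c1cc2c(/C(C(=O)N2)=C(\c2ccccc2)Nc2c[cH:20][c:22]([c:21](C)c2)-[n:24]2[c:17](cc[cH:19]2)[CH2:18]N2CCN(CC2)C)cc1)C`, molecule C, where a pyrrole ring is attached through its nitrogen N24 to the benzene carbon C22, which makes this axis a nitrogen-carbon bond. An amino link on the benzene ring leads to an oxindole that carries a methyl ester, with a phenyl group on the same linking carbon. Around N24-C22 of molecule C, C19 bears a hydrogen, C17 bears a methylene carbon, C20 bears a hydrogen and C21 bears a methyl group. A methylpiperazine ring hangs from that methylene carbon. At the top of the barrier C17 of molecule C faces C20 and C19 faces C21. At the top of the barrier, where C17 of molecule C meets C20, H18···H20 is down to 1.93 Å. The angle between the two ring planes of molecule C goes from about 80° in the starting form to 2° at the top of the barrier and to about 75° in the final form.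

With all of that on the page, how do the barriers rank?

The zero is the starting minimum, with gas-phase electronic energy.

The computation yields a barrier of 8.9 kcal/mol for molecule A and a saddle point 3.8 kcal/mol above the start for molecule B. Beside them it places a 15.5 kcal/mol barrier for molecule C.

Each barrier comes from one starting conformer only.

End minus start of molecule A is 0.7 kcal/mol, too little to call one the lower.

A single saddle point was computed for each molecule, and more may exist.

The end minus the start of molecule B is 0.3 kcal/mol, too little to call one the lower.

The molecules differ in more than the groups next to the axis.

End minus start of molecule C comes to 0.3 kcal/mol, and the two count as level.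

From the lowest barrier to the highest the order is molecule B, molecule A, molecule C.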